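On seeing `C/[CH:9]=[CH:6]/[CH:4]=[CH:5]/c1ccccc1.N#C[C:3]#[C:1]C#N>>C[C@H:9]1[CH:6]=[CH:4][C@@H:5](c2ccccc2)[C:1](C#N)=[C:3]1C#N`, the forecaster thought that the cyano group at each end of the alkyne would make that molecule strongly electron-poor. As drawn, from left to right, this step is a Diels-Alder reaction with an alkyne as the dienophile. Partner A is `C/[CH:9]=[CH:6]/[CH:4]=[CH:5]/c1ccccc1`, which bears C4, C5, C6 and C9, and partner B is `N#C[C:3]#[C:1]C#N`, which bears C1 and C3. A methyl group stands on C9, a phenyl group stands on C5, and a cyano group stands on each of C1 and C3. The new bonds C9-C3 and C5-C1 close a six-membered ring. In the drawn product C6-C4 rises to a double bond, while C9-C6 and C4-C5 each drop to a single bond. The triple bond C3-C1 is left as a ring double bond between the two cyano-bearing carbons.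

The forecaster judged partner A mildly electron-rich through its methyl and phenyl groups, and it reasoned that the pairing would be one of normal demand. The forecaster thought that an alkyne should be somewhat less eager than an alkene, and it argued that the two cyano groups would compensate heavily. The forecaster assumed that partner A would pay to adopt the s-cis arrangement and to lose its conjugation with the phenyl ring. The forecaster reasoned that uniting two molecules would add an entropic cost to the electronic barrier. These items were expected to lead to one estimate of the free-energy barrier at room temperature.

The two ends of partner B bear the same group. The forecaster reasoned that any difference between the forming bonds would come from the ends of partner A. It thought that the phenyl group on C5 would stabilize developing charge or radical character at that carbon. It also expected that group to hinder the approach of the cyano-bearing C1, so that C5-C1 should be the longer bond at the transition state. C9-C3 should be the shorter contact with only a methyl group on C9. The forecaster expected a strongly exergonic reaction. It concluded that the transition state would be early, reached well before the product geometry.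

The calculation locates a saddle point with a single imaginary frequency of 326i cm-1. The path runs in one stage. At this saddle point the optimised structure has C9-C3 at 2.24 Å at the transition state. The forecast of 2.18 Å for C9-C3 is 0.06 Å shorter than the calculated value and counts as a hit. The second new bond appears with C5-C1 at 2.42 Å. The forecast of 2.32 Å for C5-C1 is 0.10 Å shorter than the calculated value and counts as a hit. The ring of the product closes with C9-C3 at 1.52 Å at the product end of the path and C5-C1 at 1.52 Å. The motion across the saddle point involves both contacts: C9-C3 makes up 66% of the stretching of the two forming bonds in the imaginary mode, and C5-C1 makes up 34% of the stretching of the two forming bonds in the imaginary mode.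

How far have the bonds come at the saddle point? The charges are IAO charges and the bond orders are of Wiberg's kind, in the IAO basis, at B3LYP-D3(BJ)/def2-SVP. The new contacts carry a bond order of 0.31 for C9-C3 at the transition state and a bond order of 0.22 for C5-C1. Along the old chain of partner A stand a bond order of 1.38 for C6-C4, a bond order of 1.46 for C9-C6 and a bond order of 1.47 for C4-C5. The former triple bond has a bond order of 2.18 for C3-C1. Set against the two ends of the path, C9-C3 has made 31% of its change in bond order, and C5-C1 has made 22% of its change in bond order. Averaged over the pair, the two forming bonds have made 27% of their change in bond order on average. The blind forecast that the transition state would be early holds: the transition state is early.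

The frontier orbitals of the separate partners come next, with the HOMO of partner A at -5.6 eV at B3LYP-D3(BJ)/def2-SVP and the LUMO of partner B at -3.3 eV at B3LYP-D3(BJ)/def2-SVP. The gap from the HOMO of partner B to the LUMO of partner A at B3LYP-D3(BJ)/def2-SVP, 7.6 eV, is larger than the gap from the HOMO of partner A to the LUMO of partner B at B3LYP-D3(BJ)/def2-SVP, 2.3 eV. At the saddle point, partner A has given up 0.28 e of charge at the transition state, and partner B has taken up 0.28 e of charge at the transition state.

For the energies, unless something else is named, barriers are counted from the separated molecules and given in free energy (low modes after Grimme, 1 atm), in the gas phase, at ωB97M-V/def2-TZVP//B3LYP-D3(BJ)/def2-SVP. The cost of bending the two partners into their saddle-point shapes and the return from their contact can be read side by side. The electronic distortion energy of partner B at B3LYP-D3(BJ)/def2-SVP in the gas phase, 18.0 kcal/mol, is larger than that of partner A, 14.1 kcal/mol. The 14.1 kcal/mol of electronic energy to distort partner A, the 18.0 kcal/mol of electronic energy to distort partner B and the electronic interaction energy of -23.8 kcal/mol between them add up to the barrier of 8.3 kcal/mol in electronic energy above the separated molecules at B3LYP-D3(BJ)/def2-SVP in the gas phase. Over the whole step the calculation gives a reaction energy of -49.5 kcal/mol at ωB97M-V/def2-TZVP//B3LYP-D3(BJ)/def2-SVP in the gas phase, in free energy (low modes after Grimme, 1 atm), between the separate, relaxed molecules of the two sides. How high is the climb in free energy? With the saddle point and the minima on both sides kept as optimised at B3LYP-D3(BJ)/def2-SVP, the barrier in free energy (low modes after Grimme, 1 atm) above the separated molecules in the gas phase comes to 21.5 kcal/mol at B3LYP-D3(BJ)/def2-SVP, 24.4 kcal/mol at M06-2X/6-31G(d), 21.4 kcal/mol at PBE0-D3(BJ)/def2-TZVP, 25.6 kcal/mol at ωB97X-D/def2-SVP and 26.3 kcal/mol at ωB97M-V/def2-TZVP. The blind forecast of 26.0 kcal/mol for the barrier in free energy (low modes after Grimme, 1 atm) above the separated molecules at ωB97M-V/def2-TZVP//B3LYP-D3(BJ)/def2-SVP in the gas phase lies 0.3 kcal/mol under the calculated value and counts as a hit.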